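Notes to self, starting with what sits on the reacting atoms in `Fc1c(F)c(F)c([N:4]=[N+:9]=[N-:5])c(F)c1F.CN(C)C(=O)[C:6]#[N:7]>>CN(C)C(=O)[c:6]1[n:4](-c2c(F)c(F)c(F)c(F)c2F)[n:9][n:5][n:7]1`. N4 carries the pentafluorophenyl ring directly, and the azide chain runs N4, N9, N5, with N5 at the open end. C6 is the carbon of the cyano group and carries the dimethylamide carbonyl, while N7 is the terminal nitrogen of that group, with no substituent. The step drawn here, read from left to right, is a 1,3-dipolar cycloaddition of an organic azide to a cyano group. Partner A is `[N-:5]=[N+:9]=[N:4]c1c(F)c(F)c(F)c(F)c1F`, which bears N4, N5 and N9, and partner B is `CN(C)C(=O)[C:6]#[N:7]`, which bears C6 and N7.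

The two bonds that form are N4-C6 and N5-N7. The product is drawn with a five-membered ring of one carbon and four nitrogens, bearing the fluorinated ring and the amide on neighbouring ring atoms. C6-N7 starts as a triple bond, and N9-N5 sits inside the azide chain. Questions for later me: how long are the new bonds at the saddle point, how far has each come, and what happens to the bonds already there? Which partner gives up charge? What does it cost to bend each partner into shape?

Geometry goes next. The optimised saddle point has lengths of 1.90 Å for N4-C6 and 2.11 Å for N5-N7 at the transition state. The product end of the path has N4-C6 at 1.36 Å at the product end of the path and N5-N7 at 1.35 Å.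

Now the bonding. The charges are IAO charges and the bond orders are of Wiberg's kind, in the IAO basis, at B3LYP-D3(BJ)/def2-SVP. The saddle point carries a bond order of 0.41 for N4-C6 at the transition state and a bond order of 0.35 for N5-N7. N4-C6 has covered 34% of the way to its product bond order, and N5-N7 has covered 27% of the way to its product bond order. For the bonds already present, the same structure has a bond order of 2.16 for N9-N5 and a bond order of 2.44 for C6-N7. The transition state is early, and along the path the bonds change in one stage.

On the charge question, partner A has given up 0.08 e of charge at the transition state, and partner B has taken up 0.08 e of charge at the transition state.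

How high is the climb? Unless the sentence names something else, read every energy as electronic energy at B3LYP-D3(BJ)/def2-TZVP on geometries from B3LYP-D3(BJ)/def2-SVP in the gas phase and every barrier as measured from the complex of the two partners. The calculation gives a 28.4 kcal/mol barrier in electronic energy above the complex of the two partners at B3LYP-D3(BJ)/def2-TZVP//B3LYP-D3(BJ)/def2-SVP in the gas phase.

Which partner costs more to bend? The electronic distortion energy of partner B at B3LYP-D3(BJ)/def2-SVP in the gas phase, 10.2 kcal/mol, is smaller than that of partner A, 22.8 kcal/mol. Set against those two costs is an electronic interaction energy of -18.0 kcal/mol between the two distorted partners at the transition state at B3LYP-D3(BJ)/def2-SVP in the gas phase.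

And where does the step end? The path closes with a reaction energy that comes to -15.3 kcal/mol in electronic energy between the minima at the two ends of the path at B3LYP-D3(BJ)/def2-TZVP//B3LYP-D3(BJ)/def2-SVP in the gas phase.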